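How do I reason through this step from the drawing alone: `C1[C@@H](NS(=O)(C)=O)[C@@H](N2C([C@@H](NC(=O)c3cccc(c3)C(F)(F)F)CC2)=O)CC[C@H]1[N:4](C(C)C)C.CNC([CH2:9][Cl:3])=O>>CNC(=O)[CH2:9][N@+:4](C)(C(C)C)[C@@H]1CC[C@H](N2CC[C@H](NC(=O)c3cccc(C(F)(F)F)c3)C2=O)[C@H](NS(C)(=O)=O)C1.[Cl-:3]`?

Begin with the bonds, and read them off the labels. N4-C9 forms and C9-Cl3 breaks. Those are the two changes, and every other bond in the drawing stays as it is. The step is a displacement of halide from an alkyl halide by a tertiary amine.

Now look at what sits on the reacting atoms. N4 carries a methyl group, an isopropyl group and a ring carbon. In the reactant it is a neutral nitrogen; in the product it bears a formal positive charge, and Cl3 appears as chloride with a formal negative charge. C9 is a methylene carbon, bonded to Cl3 and to the carbonyl carbon of the methylamide. The ring of the substrate that bears N4 has six carbon atoms. Around that ring stand a lactam and a methanesulfonamide group, and the lactam carries a benzamide with a trifluoromethyl group.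

So the questions are these. How long are the two bonds at the transition state, and how much of each is present there? Which partner gives electrons? How large is the barrier?

Take the distances. The chloroacetamide comes with C9-Cl3 of length 1.79 Å in the path's first minimum, and the substituted product comes with N4-C9 measuring 1.51 Å at the product end. Between those two pictures stands the saddle point, with 2.03 Å for N4-C9 and 2.37 Å for C9-Cl3 at the saddle point.

A note before going on: bond orders (Wiberg) and charges were computed with GFN2-xTB. How much bonding do those two distances carry? We find N4-C9 with a bond order of 0.39 in the transition structure, alongside C9-Cl3 with a bond order of 0.46.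

Which partner supplies the electrons? In the calculation, the substrate has given up charge at the transition state, while the chloroacetamide has taken up charge at the saddle point.

That leaves the height. Energies and coordinates are those of OrbMol v2 (a neural network potential). Now for the energy: values are gas-phase free energy (low modes after Grimme, 1 atm and 298 K), measured from the isolated molecules, save where noted. This step carries a 42.0 kcal/mol barrier. The barrier comes from one initial conformer. The potential imitates ωB97M-V in def2-TZVPD.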